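`COC(=O)[C:8]1=[C:1](C(C)C)[N:3](C)[C:5](=[O:6])[C:9]1=[O:2]>>COC(=O)[C:8](/[C:1](C(C)C)=[N:3]/C)=[C:9]=[O:2].[C-:5]#[O+:6]`

`COC(=O)[C:8]1=[C:1](C(F)(F)F)[N:3](C)[C:5](=[O:6])[C:9]1=O>>COC(=O)[C:8](/[C:1](C(F)(F)F)=[N:3]/C)=[C:9]=O.[C-:5]#[O+:6]`

The two reactions drawn here belong to one class: read from left to right, each is a loss of carbon monoxide from a pyrrole-2,3-dione to an imidoylketene.

Same in both members: a five-membered ring of one nitrogen and four carbons, with two neighbouring carbonyl groups in it. Going round the ring from the nitrogen: N3 carries a methyl group and is bonded to C5 and C1. C5 bears O6 as a carbonyl and is bonded to C9, the other ring carbonyl carbon. C9 is bonded to C8, and C8 carries the methyl ester group and is double-bonded to C1.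

Two bonds break in each reaction, N3-C5 and C5-C9, and none forms between atoms that were apart. C5 leaves with O6, and C5-O6 is drawn as a triple bond on the product side. N3-C1 rises to a double bond, an imine with the methyl group still on N3. C8-C1 drops to a single bond. C9-C8 rises to a double bond, which gives the ketene unit, with the ester group still on C8.

The one change is the group on C1: an isopropyl group in the isopropyl member, a trifluoromethyl group in the trifluoromethyl member. C1 belongs to neither breaking bond. It is directly bonded to N3, one end of N3-C5, and it is an end of both N3-C1 and C8-C1. The products are carbon monoxide and an open-chain imidoylketene that keeps the group on C1.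

For either member a barrier is the height above the reactant at its lowest located minimum; every barrier below is an electronic energy at B3LYP-D3(BJ)/def2-SVP; which barrier is the lower is said only for gaps over 1.0 kcal/mol; both media are asked on one set of geometries, optimised in the gas phase. The isopropyl member's barrier stands at 49.7 kcal/mol and the trifluoromethyl member's at 43.3 kcal/mol in the gas phase; the trifluoromethyl member's is the lower by 6.4 kcal/mol. The isopropyl member comes to a barrier of 52.8 kcal/mol in a conductor-like polarizable continuum model of toluene, the trifluoromethyl member to one of 45.3 kcal/mol, a gap of 7.5 kcal/mol with the trifluoromethyl member as the lower. The change from the gas phase to the conductor-like model of toluene moves the isopropyl member's barrier by +3.1 kcal/mol and the trifluoromethyl member's by +2.0 kcal/mol: the gap (the trifluoromethyl member's barrier less the isopropyl member's) goes from -6.4 kcal/mol to -7.5 kcal/mol and so moves by 1.1 kcal/mol. Across 202 counted pairs of 139 reactions in this class, the same change of medium moves a barrier by 2.7 kcal/mol in the median and a pair's gap by 0.4 kcal/mol, sizes without sign; eight of ten gaps move by 0.9 kcal/mol or less; counted over the 139 pairs whose gap is called in the gas phase: the same order in the conductor-like model of toluene in 134, the other order in none, too close to call in 5; this pair is one of those counted. With a further pair of the class in view, the gap in the gas phase carries over to the conductor-like model of toluene as it is, within 0.9 kcal/mol in eight cases of ten; a single barrier is another matter: its median move, 2.7 kcal/mol, is at least twice the gap's, 0.4 kcal/mol; none of these numbers says how accurate the continuum model is. Here the gap moves by 1.1 kcal/mol and so lies beyond the 0.9 kcal/mol that eight of ten keep; the trifluoromethyl member has the lower barrier in the gas phase and in the conductor-like model of toluene alike: the order holds.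

How often such an estimate holds was counted on some computed cases of the class; for further cases it may hold less often.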